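`CC(=O)[CH:9]=[N+:6]=[N-:4].CCOC(=O)C[C:1]#[CH:3]`

The ring of atoms in which the bonds change has five members, C9, N6 and N4 from one molecule and C1 and C3 from the other, and the reaction as drawn is `CC(=O)[CH:9]=[N+:6]=[N-:4].CCOC(=O)C[C:1]#[CH:3]>>CCOC(=O)C[C:1]1=[CH:3][C@@H:9](C(C)=O)[N:6]=[N:4]1`. As drawn, from left to right, this step is a 1,3-dipolar cycloaddition of a diazo compound to an alkyne. The diazo compound `CC(=O)[CH:9]=[N+:6]=[N-:4]` holds a chain of three atoms, C9, N6 and N4, with a formal positive charge on N6 and a formal negative charge on N4. C9, the carbon end of that chain, bears one hydrogen and an acetyl group. The alkyne `[CH:3]#[C:1]CC(=O)OCC` has its triple bond between C1 and C3, at the end of the molecule. C3 bears one hydrogen, and C1 bears a methylene group that links it to an ethyl ester. The product `CCOC(=O)C[C:1]1=[CH:3][C@@H:9](C(C)=O)[N:6]=[N:4]1` is a single neutral molecule with one five-membered ring. Two bonds form: C9-C3 joins the carbon end of the diazo chain to the hydrogen-bearing alkyne carbon, and N4-C1 joins the terminal nitrogen to the alkyne carbon that carries the methylene group. No bond breaks outright as drawn. C9-N6 drops to a single bond, and C3-C1, triple on the reactant side, is a double bond in the ring. Both formal charges are gone on the product side. C9 is a stereocentre in the product, drawn as one enantiomer. In this class two molecules become one; both reaction energies are taken between the separate, relaxed molecules of the two sides, the reactant side's energy being taken off the product side's; the geometries, the harmonic frequencies and the energies all come from one level, B3LYP-D3(BJ)/def2-SVP in the gas phase. The electronic reaction energy of this step, -50.0 kcal/mol, becomes -45.3 kcal/mol with zero-point energy: the correction amounts to +4.7 kcal/mol. Every vibration keeps some energy even at absolute zero, its zero-point energy; where two molecules join, part of their translation and rotation turns into new vibrations, which add to the product side's zero-point energy. Taking every class together, over 22,029 computed steps in which two molecules become one, none larger than 28 non-hydrogen atoms, the median of the corrections is +4.5 kcal/mol and four in five fall between +3.4 kcal/mol and +5.6 kcal/mol; a step of an unknown class can go by this: add 4.5 kcal/mol to its electronic reaction energy, give or take 1.1 kcal/mol. That count is mostly of cycloadditions, though, and a whole class of any kind can lie outside its margin. Counting this class alone, 479 steps give a median correction of +4.5 kcal/mol, four in five between +3.7 kcal/mol and +5.4 kcal/mol; this step's own correction lies inside that range. For a further step of the class: add 4.5 kcal/mol to its electronic reaction energy to obtain the one with zero-point energy; margin 0.9 kcal/mol, as far as that range reaches from the median; both margins are on the correction between the two kinds of energy, neither on the level's own error. On this step, by the count of molecules alone, -50.0 kcal/mol plus 4.5 kcal/mol gives -45.5 kcal/mol, 0.2 kcal/mol from the computed -45.3 kcal/mol: inside the count's margin of 1.1 kcal/mol. The class's rule, worked likewise: -50.0 kcal/mol plus 4.5 kcal/mol gives -45.5 kcal/mol, 0.2 kcal/mol from the computed -45.3 kcal/mol, inside the class's margin of 0.9 kcal/mol; on this step neither rule is the closer.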